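Student: How high is the barrier when these two aminoalkenes swap an amino group across a double bond, and what does the saddle point look like?

Let me take you through it the way a forecaster did who saw only the drawn structures. On first seeing them, the forecaster pictured a single motion in which four atoms exchange partners in a small closed array. The forecaster reasoned that such an arrangement would align the frontier orbitals of the two molecules poorly, so the barrier should be very high. It reasoned further that the amino group on each alkene would make both carbons that must join nucleophilic in character, and that this mismatch should push the barrier up again, but the premise is mistaken: an amino group makes the far carbon of its alkene nucleophilic, and one of the joining carbons bears the nitrogen itself. The forecaster thought the migrating nitrogen, with its two hydrogens, would be a poor leaving group. The forecaster judged the product to be roughly level in energy with the reactants, so the saddle point was expected to lie in the middle of the path. Both the new carbon-carbon contact and the departing carbon-nitrogen bond were expected to be substantially stretched there. The forecaster expected the carbon-carbon distance to be the longer of the two, since it thought the carbon-nitrogen bond would still be partly intact while the carbon-carbon bond would only be starting.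

Now the structures themselves, so that the labels are clear. The whole change is `C/[CH:1]=[CH:7]\N.C=[CH:8][NH2:2]>>C=[CH:8][CH:1](C)[CH:7](N)[NH2:2]`. To fix the names, partner A is `C=[CH:8][NH2:2]`, which bears N2 and C8, and partner B is `C/[CH:1]=[CH:7]\N`, which bears C1 and C7. Reading the drawing, C1-C8 forms and C7-N2 forms, while N2-C8 breaks. The amino nitrogen therefore moves from one molecule to the other, and C7 ends up carrying two amino groups in `C=[CH:8][CH:1](C)[CH:7](N)[NH2:2]`. C1 keeps its methyl group and acquires the vinyl group that C8 brings along. At the transition state the reacting atoms C1, C8, N2 and C7 close a ring of four atoms.

Start with the geometry, bond by bond. For the new carbon-carbon bond, the optimised saddle point has C1-C8 at 1.66 Å at the transition state, to be set beside C1-C8 at 1.51 Å at the product end of the path. On this distance, the blind forecast of 2.15 Å for C1-C8 at the transition state was 0.49 Å too long. Next comes the bond that the nitrogen gives up. It starts with N2-C8 at 1.39 Å at the reactant end of the path, and the saddle point shows N2-C8 at 1.54 Å at the transition state. The forecast of 1.95 Å for N2-C8 was 0.41 Å too long. The remaining contact of the ring is the one that the nitrogen makes to the other molecule, and here N2-C8 at the transition state, 1.54 Å, is shorter than C7-N2, 1.91 Å.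

How far has each bond come by then? A word on the measures used: charges are IAO charges and bond orders are Wiberg bond orders in the IAO basis, at B3LYP-D3(BJ)/def2-SVP. By these measures C1-C8 has made 78% of its change in bond order at the transition state, and C7-N2 has made 50% of its change in bond order. For the bond that is given up, N2-C8 has made 26% of its change in bond order. Averaged over the ring, the three forming and breaking bonds have made 52% of their change in bond order on average. Regarding the place of the saddle point on the path, the blind forecast that the transition state would be central holds: the saddle point is central. The sequence has its own statement: along the path C7-N2 lags behind C1-C8, and along the path N2-C8 lags behind C7-N2. Electrons also move between the molecules, for partner A has taken up 0.25 e of charge at the transition state.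

That leaves your first question, the height. A convention is needed before any energy is quoted: barriers are counted from the separated molecules; unless something else is named they are given in electronic energy, in the gas phase, at ωB97M-V/def2-TZVP//B3LYP-D3(BJ)/def2-SVP. It helps to see where the cost lies, and the calculation splits it at the level of the geometry. In that split, the 48.9 kcal/mol of electronic energy to distort partner A, the 29.3 kcal/mol of electronic energy to distort partner B and the electronic interaction energy of -22.4 kcal/mol between them add up to the barrier of 55.8 kcal/mol in electronic energy above the separated molecules at B3LYP-D3(BJ)/def2-SVP in the gas phase. Between the two molecules, the electronic distortion energy of partner B at B3LYP-D3(BJ)/def2-SVP in the gas phase, 29.3 kcal/mol, is smaller than that of partner A, 48.9 kcal/mol. With the energy refined on the same geometry, the calculation arrives at a barrier of 58.6 kcal/mol in electronic energy above the separated molecules at ωB97M-V/def2-TZVP//B3LYP-D3(BJ)/def2-SVP in the gas phase. Against that value, the blind forecast of 62.0 kcal/mol for the barrier in electronic energy above the separated molecules at ωB97M-V/def2-TZVP//B3LYP-D3(BJ)/def2-SVP in the gas phase was 3.4 kcal/mol too high.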